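`C[CH:7]=[CH2:1].N[CH2:8][C:9](N)(O)[OH:3]`

Six reacting atoms, C1, C7, H3, O3, C9 and C8, make up the ring at the saddle point of this step: `C[CH:7]=[CH2:1].N[CH2:8][C:9](N)(O)[OH:3]>>N[C:9](O)=[O:3].C[CH2:7][CH2:1][CH2:8]N`. The bonds that change in this step: a carbon-carbon bond forms, a carbon-hydrogen bond forms, a carbon-carbon bond breaks, a hydrogen-oxygen bond breaks, a carbon-oxygen single bond becomes a double bond and a carbon-carbon double bond becomes a single bond; the members of its class, steps that start from two molecules, drawn from a public data set and recomputed here, share this pattern. The class takes in which changing bonds share an atom and leaves out all else in a structure; in size the members go up to 10 non-hydrogen atoms.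

One partner is propene. Its double bond joins C1, the end carbon with two hydrogens, to C7, which carries one hydrogen and the methyl group. In the other partner, the carbon C9 bears four groups: an amino group, a hydroxyl group, a second hydroxyl group whose oxygen is O3 and whose hydrogen is H3, and the methylene carbon C8. C8 carries an amino group of its own and two hydrogens. O3-H3 breaks and H3-C7 forms, which puts H3 on C7. C9-C8 breaks and C8-C1 forms, which joins the aminomethyl end to the end carbon of propene. C9-O3 rises to a double bond, and C7-C1 drops to a single bond. Two molecules come out. One is carbamic acid, in which C9 bears the amino group, the hydroxyl group and a double bond to O3. The other is butylamine, an unbranched chain of four carbons with its amino group on C8, and with C7 now a methylene carbon.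

The two barriers told here count from the separated molecules; in this class two molecules meet at the saddle point; all at B3LYP-D3(BJ)/def2-SVP in the gas phase, the geometries and harmonic frequencies too. The zero-point energy is the vibrational energy left at absolute zero; the saddle point's share less the starting point's is added to the electronic barrier. With zero-point energy the barrier of this step reads 73.6 kcal/mol, in electronic energy 77.6 kcal/mol: they differ by the correction, -4.0 kcal/mol. 67 steps of the class are counted: their median correction is -2.2 kcal/mol, and four of five run from -3.3 kcal/mol to -1.3 kcal/mol; this step's correction lies under that range. A margin of 1.1 kcal/mol around the electronic barrier less 2.2 kcal/mol took in at least four in five of these steps: keep it for a further step. Tried on this step: 77.6 kcal/mol with 2.2 kcal/mol taken off comes to 75.4 kcal/mol; the calculation gives 73.6 kcal/mol: 1.8 kcal/mol off, outside the margin. With the geometries unchanged, a better level, ωB97M-V/def2-TZVP, gives this step an electronic barrier of 92.5 kcal/mol.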